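`C/[N+:1]([CH2-:5])=[CH:7]\C#N.COC(=O)[CH:3]=[CH2:9]`

What does one group on C3 do to this ring closure? I begin with the drawn step for the methoxycarbonyl member: `C/[N+:1]([CH2-:5])=[CH:7]\C#N.COC(=O)[CH:3]=[CH2:9]>>COC(=O)[C@H:3]1[CH2:5][N:1](C)[C@H:7](C#N)[CH2:9]1`. The methyl member is this one: `C/[N+:1]([CH2-:5])=[CH:7]\C#N.C[CH:3]=[CH2:9]>>C[N:1]1[CH2:5][C@@H:3](C)[CH2:9][C@@H:7]1C#N`. I read the atoms off. The dipole `C/[N+:1]([CH2-:5])=[CH:7]\C#N` has N1 in the middle, with C5 at its methylene end and C7, bearing the cyano group, at the other. The alkene `COC(=O)[CH:3]=[CH2:9]` offers C3 and C9. C7-C9 forms, C5-C3 forms, and the double bonds C9-C3 and N1-C7 each drop to a single bond. The product `COC(=O)[C@@H]1C[C@@H](C#N)N(C)C1` has a five-membered ring.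

Now I place the change. C3 gains a bond in this step, and the varied group sits directly on it: the ester group in one member, a methyl group in the other. The dipole is identical in both. That leaves three questions. How high is each barrier? How do the two new bonds share the work at each transition state? What charge sits on C3 and C9?

Energies come first. Unless something else is named, an energy here is an electronic energy at ωB97M-V/def2-TZVP on geometries from B3LYP-D3(BJ)/def2-SVP in the gas phase, and a barrier is counted from the separated molecules. For this pair, from the methyl member to the methoxycarbonyl member the barrier in electronic energy above the separated molecules at ωB97M-V/def2-TZVP//B3LYP-D3(BJ)/def2-SVP in the gas phase goes down by 7.8 kcal/mol, from 3.2 kcal/mol to -4.6 kcal/mol. One further pair of barriers belongs beside it: the barrier in electronic energy above the separated molecules at B3LYP-D3(BJ)/def2-SVP in the gas phase for the methoxycarbonyl member, -7.3 kcal/mol, is lower than that for the methyl member, 0.3 kcal/mol. Where does each step end? The reaction energy in electronic energy between the separate, relaxed molecules of the two sides at ωB97M-V/def2-TZVP//B3LYP-D3(BJ)/def2-SVP in the gas phase for the methyl member, -64.1 kcal/mol, and that for the methoxycarbonyl member, -64.3 kcal/mol, are about the same.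

Now I go to the transition states. I need the convention for the quantities there: charges are IAO charges and bond orders are Wiberg bond orders in the IAO basis, at B3LYP-D3(BJ)/def2-SVP. How far has the step come overall? The transition state is early in both members.

I take the bonds next. C5-C3 closes on the atom that carries the varied group, and C7-C9 closes on its neighbour. I hold the two against each other. At the transition state of the methyl member, C5-C3 and C7-C9 are about equally far along. How much of their change have they made? The mean share of their change in bond order that the two forming bonds have made at the transition state of the methyl member, 26%, is larger than that at the transition state of the methoxycarbonyl member, 20%. How evenly do they change? The synchronicity at the transition state of the methoxycarbonyl member, 0.82, is smaller than that at the transition state of the methyl member, 0.93.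

Now the dipole ends, C5 and C7. The two members are about the same in the charge on C7 and the charge on C5, all at the transition state. I move to the alkene atoms. C3 bears the varied group, and I read it now: the charge on C3 at the transition state of the methyl member, -0.15 e, is more positive than that at the transition state of the methoxycarbonyl member, -0.24 e. At C9, the other alkene carbon, the charge on C9 at the transition state of the methyl member, -0.30 e, is more negative than that at the transition state of the methoxycarbonyl member, -0.25 e. Does the charge on C9 go along with the barrier in this pair?

In this pair the lower barrier in electronic energy above the separated molecules at ωB97M-V/def2-TZVP//B3LYP-D3(BJ)/def2-SVP in the gas phase goes with the less negative charge on C9 at the transition state.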